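In `CC(=O)O/[CH:7]=[CH:4]\[CH:9]=[CH2:1].FC(F)C[CH:5]=[O:6]>>CC(=O)O[C@@H:7]1[CH:4]=[CH:9][CH2:1][C@H:5](CC(F)F)[O:6]1` the bonds to be made are C1-C5 and C7-O6. In the same step C5-O6 drops to a single bond, C1-C9 and C4-C7 each drop to a single bond, and C9-C4 rises to a double bond. Read off the product `CC(=O)O[C@@H:7]1[CH:4]=[CH:9][CH2:1][C@H:5](CC(F)F)[O:6]1`, the new ring has six atoms: C1, C9, C4, C7, O6 and C5. The aldehyde `[O:6]=[CH:5]CC(F)F` brings C5 and O6, and the diene `[CH2:1]=[CH:9]/[CH:4]=[CH:7]\OC(C)=O` brings the other four, with an acetoxy group on C7.

The companion reaction changes that one group and nothing else: its diene is `[CH2:1]=[CH:9]/[CH:4]=[CH:7]\OC`, with a methoxy group on C7, and the aldehyde stays as it was. The varied group sits directly on C7, an atom that gains a bond in this step, the new bond to O6. C1 stands at the other end of the diene and is alike in both members. Several questions are open. How high is the barrier with each group? What becomes of C7-O6 at the transition state when the group on C7 is exchanged? Does C1-C5, at the unchanged end, respond too?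

Throughout, the level is ωB97M-V/def2-TZVP//B3LYP-D3(BJ)/def2-SVP in the gas phase, the energies are given in electronic energy and a barrier is counted from the separated molecules, unless something else is named. The members are compared by their exo transition states, and the endo ones are left out. Turning to the barrier, going from the methoxy member to the acetoxy member raises the barrier in electronic energy above the separated molecules at ωB97M-V/def2-TZVP//B3LYP-D3(BJ)/def2-SVP in the gas phase by 5.1 kcal/mol, from 19.9 kcal/mol to 25.0 kcal/mol.

Next come the transition states, taken one bond at a time. The group stands on C7. The bond to ask about next is C7-O6. C7-O6 at the transition state of the methoxy member, 2.13 Å, is longer than that bond at the transition state of the acetoxy member, 2.05 Å. The bond at the other end of the diene is C1-C5, between C1 and the aldehyde carbon C5. C1-C5 at the transition state of the methoxy member, 2.03 Å, is shorter than that bond at the transition state of the acetoxy member, 2.07 Å.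

Distances are one measure, and bond orders are another. Bond orders are Wiberg bond orders in the IAO basis, at B3LYP-D3(BJ)/def2-SVP. How far has each of the two new bonds come, as a share of its whole change? The two members are about the same in the share of its change in bond order that C1-C5 has made and the share of its change in bond order that C7-O6 has made, all at the transition state. Within the methoxy member the two new bonds can be placed against each other: at the transition state of the methoxy member, C1-C5 is further along than C7-O6. And where on the path does the saddle point lie? The transition state is early in both members.

In each product C7 carries two oxygens, the ring oxygen O6 and that of the varied group. Where does each step end? The reaction energy in electronic energy between the separate, relaxed molecules of the two sides at ωB97M-V/def2-TZVP//B3LYP-D3(BJ)/def2-SVP in the gas phase for the methoxy member, -33.4 kcal/mol, is lower than that for the acetoxy member, -31.9 kcal/mol. One further pair of barriers belongs beside the first. The barrier in electronic energy above the separated molecules at B3LYP-D3(BJ)/def2-SVP in the gas phase for the methoxy member, 14.6 kcal/mol, is lower than that for the acetoxy member, 19.7 kcal/mol.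

And how does the barrier go with the C7-O6 distance at the transition state?

In this pair the lower barrier in electronic energy above the separated molecules at ωB97M-V/def2-TZVP//B3LYP-D3(BJ)/def2-SVP in the gas phase goes with the longer C7-O6 distance at the transition state.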